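I start with the rings. A pyrimidine and a pyridone share an edge. The pyrimidine carries a methylamino group between its ring nitrogens. The pyridone carries a chlorinated benzene through a single bond, with the chlorine on the carbon beside that link. That benzene carries a methylpyrazine through another single bond. A morpholine sits apart, tied through a methylene to the pyridone nitrogen.

`c1c(nc(cn1)C)-c1cc(c(-c2cc3c(nc(NC)nc3)n([CH2:1][C@@H:8]3[O:2][CH2:3][CH2:5][NH:6][CH2:7]3)c2=O)cc1)Cl`

I take that morpholine as the moving part: C8-C7-N6-C5-C3-O2, with O2 bonded back to C8. No bond forms or breaks: this is a morpholine ring leaving its chair. I go round the ring and read what each atom carries. C8 is a stereocentre, and the drawing fixes its hand. It carries C1, the methylene, and through C1 the whole fused system with its aryl arm. N6 carries H6 and sits opposite O2 across the ring. C7 lies between C8 and N6. C5 and C3 bridge N6 and O2, and they carry hydrogens alone. OrbMol v2 (a neural network potential) yielded the coordinates and energies.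

The drawing leaves several things open, and I put them as questions. Where do C1 and H6 point in the starting ring, axial or equatorial? What shape does the ring reach when it leaves its chair? Does the ring pucker grow along the way? Does N6 stay pyramidal throughout? How high is the pass, and how far above the start does the end lie?

In the chair, C1 on C8 is equatorial and H6 on N6 is axial. The ring begins as a chair and finishes as a twist-boat. The total pucker of the ring is 0.54 Å in the chair, 0.54 Å at the saddle and 0.74 Å in the twist-boat. The sum of the three bond angles at N6 moves from about 330° through 329° at the saddle to about 330°. The potential was trained to match ωB97M-V/def2-TZVPD. Now I turn to the energies. Gas-phase electronic energy is meant, measured from the first minimum, save where noted. I read a barrier of 10.3 kcal/mol in electronic energy and a free energy barrier of 10.1 kcal/mol at 298 K (low modes after Grimme). The path was followed from one starting conformer. The second minimum sits 5.2 kcal/mol above the first in electronic energy. In free energy at 298 K the end lies at 5.4 kcal/mol against the start. I also note a barrier of 5.1 kcal/mol in electronic energy for the way back. Other ways out of this chair, and the other chair, were not computed.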